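`CC(C)[N:8]=[N+:1]=[N-:7].NC(=O)[CH:6]=[CH2:5]`

The nitrogen N8 carries an isopropyl group, and the alkene carbon C6 carries a primary amide group through its carbonyl carbon, with one hydrogen beside it; C5, at the other alkene end, is a methylene end with no further group. In the drawn reaction, isopropyl azide meets acrylamide: `CC(C)[N:8]=[N+:1]=[N-:7].NC(=O)[CH:6]=[CH2:5]>>CC(C)[N:8]1[N:1]=[N:7][CH2:5][C@H:6]1C(N)=O`. The step drawn here, read from left to right, is a 1,3-dipolar cycloaddition of an azide to an alkene. Isopropyl azide holds a chain of three nitrogen atoms, N8, N1 and N7, with N8 bonded to the isopropyl carbon. As drawn, N1 bears the formal positive charge and N7 the formal negative charge, and N8-N1 and N1-N7 are both double bonds. N8 and N7 are the two ends of this chain, and neither bears a hydrogen. Acrylamide has its carbon-carbon double bond between C6 and C5, and its amide nitrogen and carbonyl oxygen stand outside the reacting atoms. Two bonds form: N8-C6 forms between the substituted nitrogen end of the azide and the amide-bearing alkene carbon, and N7-C5 forms between the unsubstituted nitrogen end and the methylene end. N8-N1 drops to a single bond, and C6-C5 drops to a single bond. N1-N7 is drawn as a double bond on both sides of the arrow. The transition state has its reacting atoms in a ring of five atoms and has the amide carbonyl group s-trans to the reacting C6-C5 double bond. The product holds a new five-membered ring of three nitrogen atoms and two carbon atoms, with no formal charges; N8 now bears the isopropyl group, C6, a stereocentre as drawn, bears the amide group and one hydrogen, and C5 is a ring methylene. On geometries from B3LYP-D3(BJ)/def2-SVP throughout: electronic energies in the gas phase, with barriers from the separated molecules. This step's barrier reads 10.6 kcal/mol at B3LYP-D3(BJ)/def2-SVP and 15.4 kcal/mol at B3LYP-D3(BJ)/def2-TZVP, a move by +4.8 kcal/mol. For that change the class's median is +4.2 kcal/mol over 443 steps computed alike; eight of ten lie between +3.4 kcal/mol and +5.3 kcal/mol; this step lies inside that span. In eight of ten or more of these steps the class's median, added to the barrier at B3LYP-D3(BJ)/def2-SVP, gave the barrier at B3LYP-D3(BJ)/def2-TZVP to within 1.1 kcal/mol: on a next step of the class computed alike allow for that much. For this step too the sum came within the allowance: 14.8 kcal/mol, 0.6 kcal/mol from its barrier at B3LYP-D3(BJ)/def2-TZVP.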